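Here is my step: `CC(C)C/[C:8](C)=[S+:2]/[O-:9].CC(=O)[C:6]#[CH:7]>>CC(=O)[C:6]1=[CH:7][C@@:8](C)(CC(C)C)[S:2][O:9]1`. Two bonds have to form, C8-C7 and O9-C6. C8-S2 drops to a single bond. C7-C6 drops to a double bond. I count the ring in the product: C6, C7, C8, S2 and O9, five atoms. C6 keeps its acetyl group. C7 keeps its hydrogen. C8 keeps its methyl group and its branched alkyl chain. The step drawn here, read from left to right, is a 1,3-dipolar cycloaddition of a sulfine (a thiocarbonyl oxide) to an alkyne. At the saddle point the reacting atoms form a ring of five atoms.

Now I pin down the structures. The saddle point and the minima on both sides were optimised at B3LYP-D3(BJ)/def2-SVP. Every other level here is a single point on those geometries. That leaves me three questions. What barrier does the geometry's own level give? What does each other level give on those structures? How far does each of them stand from the geometry's own number? What follows is electronic energy at B3LYP-D3(BJ)/def2-SVP in the gas phase wherever nothing else is named, with each barrier counted from the separated molecules.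

I start with the level of the geometry, which yields a barrier of 10.0 kcal/mol in electronic energy above the separated molecules at B3LYP-D3(BJ)/def2-SVP in the gas phase. Now I take the other levels by their names, one functional after another, one basis set after another. Next on my way comes a barrier of 19.2 kcal/mol in electronic energy above the separated molecules at B3LYP/def2-SVP//B3LYP-D3(BJ)/def2-SVP in the gas phase. I swap the basis set and have a barrier of 18.6 kcal/mol in electronic energy above the separated molecules at B3LYP/6-31G(d)//B3LYP-D3(BJ)/def2-SVP in the gas phase. I go on to another functional, and the calculation gives a barrier of 9.5 kcal/mol in electronic energy above the separated molecules at PBE0-D3(BJ)/def2-SVP//B3LYP-D3(BJ)/def2-SVP in the gas phase. Two levels remain, each with its own functional and its own basis set. One of them shows a barrier of 21.2 kcal/mol in electronic energy above the separated molecules at M06-2X/def2-TZVP//B3LYP-D3(BJ)/def2-SVP in the gas phase. The other one shows a barrier of 18.6 kcal/mol in electronic energy above the separated molecules at ωB97X-D/6-311+G(d,p)//B3LYP-D3(BJ)/def2-SVP in the gas phase.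

Now the far end of the step, the product against the two starting molecules. What reaction energy does each level give? I begin again with the geometry's own level, and I write down a -63.0 kcal/mol reaction energy in electronic energy between the separate, relaxed molecules of the two sides at B3LYP-D3(BJ)/def2-SVP in the gas phase. In the same order, next comes a -55.3 kcal/mol reaction energy in electronic energy between the separate, relaxed molecules of the two sides at B3LYP/def2-SVP//B3LYP-D3(BJ)/def2-SVP in the gas phase. Then I note a -53.7 kcal/mol reaction energy in electronic energy between the separate, relaxed molecules of the two sides at B3LYP/6-31G(d)//B3LYP-D3(BJ)/def2-SVP in the gas phase. The other functional on my way shows a -70.0 kcal/mol reaction energy in electronic energy between the separate, relaxed molecules of the two sides at PBE0-D3(BJ)/def2-SVP//B3LYP-D3(BJ)/def2-SVP in the gas phase. Of the two remaining levels, one has a -50.6 kcal/mol reaction energy in electronic energy between the separate, relaxed molecules of the two sides at M06-2X/def2-TZVP//B3LYP-D3(BJ)/def2-SVP in the gas phase. The other one has a -57.7 kcal/mol reaction energy in electronic energy between the separate, relaxed molecules of the two sides at ωB97X-D/6-311+G(d,p)//B3LYP-D3(BJ)/def2-SVP in the gas phase.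

Back to the barriers, for my third question. I keep the same order of levels and take one shift at a time. To begin, set against B3LYP-D3(BJ)/def2-SVP, B3LYP/def2-SVP//B3LYP-D3(BJ)/def2-SVP raises the barrier, counted from the separated molecules, by 9.2 kcal/mol, both in electronic energy in the gas phase. Next, set against B3LYP-D3(BJ)/def2-SVP, B3LYP/6-31G(d)//B3LYP-D3(BJ)/def2-SVP raises the barrier, counted from the separated molecules, by 8.6 kcal/mol, both in electronic energy in the gas phase. I turn to the other functional: set against B3LYP-D3(BJ)/def2-SVP, PBE0-D3(BJ)/def2-SVP//B3LYP-D3(BJ)/def2-SVP moves the barrier, counted from the separated molecules, by 0.5 kcal/mol, which counts as about the same, both in electronic energy in the gas phase. Then, set against B3LYP-D3(BJ)/def2-SVP, M06-2X/def2-TZVP//B3LYP-D3(BJ)/def2-SVP raises the barrier, counted from the separated molecules, by 11.2 kcal/mol, both in electronic energy in the gas phase. I close my way through the levels here: set against B3LYP-D3(BJ)/def2-SVP, ωB97X-D/6-311+G(d,p)//B3LYP-D3(BJ)/def2-SVP raises the barrier, counted from the separated molecules, by 8.6 kcal/mol, both in electronic energy in the gas phase.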